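The opening thought on seeing `O=C1O[C@@H](C[C@H]1C)C[C@@:5]([CH3:3])([C@H](COc1c(O)c2oc(=O)ccc2cc1)O)[O:1][C:6](C)=[O:4]>>[OH:4][C:6](C)=[O:1].c1(O)c2c(ccc1OC[C@@H]([C:5](C[C@@H]1C[C@H](C(=O)O1)C)=[CH2:3])O)ccc(o2)=O` concerns the acetate on C5 and the methyl group C3 beside it. As drawn, the step is a loss of acetic acid from an acetate. In the reactant, C5 carries four groups: the acetate oxygen O1, the methyl group C3, a carbinol carbon and a methylene link to the lactone ring. As drawn, O4-H3 forms, and O1-C5 and C3-H3 break. C6-O4 becomes a single bond, C6-O1 becomes a double bond, and C5-C3 becomes a double bond. The products are acetic acid and an alkene that keeps the lactone ring and the aryl ether side chain.

The forecaster reasoned that O4 would reach round and take H3 from C3 in one concerted elimination. The forecaster thought that cleavage of O1-C5 would run ahead of the proton transfer. It pictured a tight ion pair at the saddle point, with positive charge developing on C5 and an acetate unit forming. The forecaster reasoned that tertiary C5 would support this charge well, so the barrier should be eased. The neighbouring carbinol carbon should withdraw electrons by induction and should raise the barrier. Its hydroxyl group should make a weak contact with the increasingly negative acetate oxygens, and the forecaster judged that this would offset much of the penalty. The remote lactone ring and coumarin unit should matter little. The forecaster concluded that these terms would net out to one figure for the barrier. A basic, acetate-like oxygen should catch the proton in transit. The forecaster reasoned that a tertiary centre would put hydrogen transfer early relative to heavy-atom cleavage. The forecaster expected C3-H3 to be stretched and O4-H3 to be somewhat longer than C3-H3.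

The origin of coordinates and energies is a neural network potential named OrbMol v2. The potential imitates ωB97M-V in def2-TZVPD. A small network taught on like steps at the potential's target DFT level adjusted the electronic energies and left the geometries unchanged. Energies are gas-phase electronic energy, counted from the reactant-side minimum. For the step as drawn, the calculation gives a barrier of 46.2 kcal/mol. The blind guess of 42.0 kcal/mol for the barrier was 4.2 kcal/mol too low. The energy balance of the step is a 7.1 kcal/mol reaction energy between the two end minima, where the products stay together as one complex. The barrier belongs to a single initial conformer.

Next come the bonds to the leaving oxygen. The optimised structures have an O1-C5 length of 1.46 Å at the path's start and O1-C5 measuring 2.11 Å at the saddle point. The bond orders are Wiberg values, computed with GFN2-xTB. The link between C5 and the acetate comes with an O1-C5 bond order of 0.25 in the transition state. Around C6 there is a C6-O4 bond order of 1.44 beside a C6-O1 bond order of 1.46. The alkene unit shows a C5-C3 bond order of 1.39.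

The hydrogen H3 comes next. Its two bonds carry a C3-H3 bond order of 0.50 and an O4-H3 bond order of 0.30. On the carbon side the computed structures have C3-H3 measuring 1.09 Å at the path's start and C3-H3 measuring 1.27 Å at the transition state. The forecast of 1.27 Å for C3-H3 turned out right to the printed digit. On the oxygen side they have an O4-H3 separation of 0.98 Å at the path's end and O4-H3 measuring 1.39 Å at the transition state. The guess of 1.36 Å for O4-H3 proved 0.03 Å too short. Zero-point energy is missing from the electronic energies, while a hydrogen moves in this step.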